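Study notes on one step, for later: `CC(=O)/[CH:7]=[N+:4](\C)[CH2-:8].C[C:1](CO)=[CH2:5]>>CC(=O)[C@@H:7]1[N:4](C)[CH2:8][C@:1](C)(CO)[CH2:5]1`.

Seeing these structures, the forecaster reasoned that the substituents would decide how unevenly the two new bonds form. Before following that thought, I should fix what is drawn. As drawn, from left to right, this step is a 1,3-dipolar cycloaddition of an azomethine ylide to an alkene. Partner A is `[CH2-:8]/[N+:4](C)=[CH:7]/C(C)=O`, which bears N4, C7 and C8, and partner B is `[CH2:5]=[C:1](C)CO`, which bears C1 and C5. In partner A, C7 carries the acetyl group and a hydrogen and is double-bonded to N4. N4 has the formal positive charge, carries a methyl group and is bonded to C8, a methylene end with the formal negative charge. In partner B, C1 carries a methyl group and a hydroxymethyl group and is double-bonded to C5, a terminal methylene. Two bonds form, C7-C5 and C8-C1. C5-C1 and C7-N4 drop to single bonds in the product. The product holds a five-membered ring with one nitrogen in it.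

Back to the forecast. The forecaster thought that C5 would be easy to approach as an unsubstituted terminal methylene. It reasoned that bond formation at C1 would be impeded since C1 would become a quaternary centre bearing both groups. The forecaster judged that C7 would be the less nucleophilic end of the ylide because the acetyl group would pull electron density from it. The forecaster concluded that C7-C5 would be the more advanced bond at the transition state, and that C8-C1 would lag clearly behind. The forecaster argued that the alkene would have no conjugating group to activate it, and that the acetyl group would lower the donor ability of the ylide. The forecaster judged that the step would have a real barrier to climb. The forecaster assumed that a stabilized dipole adding to a simple alkene would be exothermic, with long forming bonds at the transition state. It concluded that the transition state should sit early on the path.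

Now for the computed path. The path has a single stage, and its saddle point has a single imaginary frequency of 340i cm-1. The computed transition state is exo, with the acetyl carbonyl group s-cis to the reacting C7-N4 double bond. Next, the motion at the saddle point. Of the stretching of the two forming bonds in the imaginary mode, C8-C1 makes up 66%.

On to the geometry of the forming bonds. The optimised structure has C7-C5 measuring 2.43 Å at the transition state. The forecast of 2.20 Å for C7-C5 is 0.23 Å shorter than the calculated value. For the other forming bond, the same structure has C8-C1 measuring 2.28 Å. The forecast of 2.55 Å for C8-C1 is 0.27 Å longer than the calculated value. C8-C1 at the transition state, 2.28 Å, is shorter than C7-C5, 2.43 Å. The forecast that C7-C5 would lead and C8-C1 would lag clearly behind does not hold. Then, in the closed ring, come C7-C5 measuring 1.54 Å at the product end of the path and C8-C1 measuring 1.57 Å.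

Lengths alone leave the electronic side open, so bond orders come next. By bond order is meant the Wiberg bond order in the IAO basis, by charge the IAO charge, at B3LYP-D3(BJ)/def2-SVP. How far have the bonds come at the saddle point? The structure carries C7-C5 with a bond order of 0.27 at the transition state and C8-C1 with a bond order of 0.31. The two bonds of the old framework appear as C5-C1 with a bond order of 1.56 and C8-N4 with a bond order of 1.36. C7-C5 stands at 27% of its change in bond order, and C8-C1 stands at 32% of its change in bond order. The two forming bonds have made 30% of their change in bond order on average, with a synchronicity of 0.90 at the transition state. The blind forecast that the transition state would be early holds: this is an early transition state.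

Last come the energies. The level is ωB97M-V/def2-TZVP//B3LYP-D3(BJ)/def2-SVP in the gas phase, the energies are given in electronic energy and a barrier is counted from the separated molecules, unless something else is named. A word on the frontier orbitals of the separate molecules: the gap from the HOMO of partner B to the LUMO of partner A at B3LYP-D3(BJ)/def2-SVP, 5.6 eV, is larger than the gap from the HOMO of partner A to the LUMO of partner B at B3LYP-D3(BJ)/def2-SVP, 5.3 eV. The whole step comes with a reaction energy of -64.1 kcal/mol between the separate, relaxed molecules of the two sides, in electronic energy at ωB97M-V/def2-TZVP//B3LYP-D3(BJ)/def2-SVP in the gas phase. For the climb, one functional gives a 3.3 kcal/mol barrier above the separated molecules, in electronic energy at PBE0-D3(BJ)/def2-TZVP//B3LYP-D3(BJ)/def2-SVP in the gas phase. The other gives a 5.1 kcal/mol barrier above the separated molecules, in electronic energy at ωB97M-V/def2-TZVP//B3LYP-D3(BJ)/def2-SVP in the gas phase. The blind forecast of 17.5 kcal/mol for the barrier in electronic energy above the separated molecules at ωB97M-V/def2-TZVP//B3LYP-D3(BJ)/def2-SVP in the gas phase lies 12.4 kcal/mol over the calculated value.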